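We start at the left of the board with `[H]/N=[C:5](\C[CH:4]=[O:6])[C:9](=O)O`: an imine carbon that carries a carboxylic acid group on one side and, on the other, a methylene group leading to an aldehyde. The other side is `[H]/N=[C:5]1\C[CH:4]1[O:6][C:9](=O)O`, a three-membered carbon ring with the imine still attached and a carbonic acid monoester on the ring. C5-C4 forms, C9-O6 forms, C9-C5 breaks.

In the order reactant end of the path, transition state, product end, the bonds that change have these Wiberg orders (IAO basis, at B3LYP-D3(BJ)/def2-SVP): C5-C4 0.00, 0.51, 0.97; C9-O6 0.00, 0.30, 1.01; C9-C5 0.93, 0.28, 0.01; C4-O6 1.94, 1.19, 0.93.

C9-C5 is the bond that holds the acid group on the imine carbon, and C9-O6 is the link from that acid carbon to the aldehyde oxygen; of the bonds that form or break, C9-C5, which breaks, has come furthest at the transition state, 71% of its change in bond order, and C9-O6, which forms, least, 30%.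

Atom by atom, the IAO charge, at B3LYP-D3(BJ)/def2-SVP, in e at the reactant end of the path, the transition state, the product end: C5 0.14, 0.09, 0.17; C9 0.51, 0.63, 0.66; O6 -0.36, -0.55, -0.36; C4 0.28, 0.21, 0.05.

O6 is the aldehyde oxygen of our drawing, joined to C4 and to nothing else at the start, and in the calculation O6 is more negative at the transition state than at either end of the path: by 0.19 e than at the reactant end, by 0.19 e than at the product end. C9 is the carbon of the acid group, with its own carbonyl oxygen and hydroxyl group beside it all along the path, and on the way to the transition state C9 has become more positive by 0.12 e: the largest such shift among the labelled atoms. Signs left aside, there is more charge on the labelled atoms at the transition state than at the reactant end of the path or at the product end.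

Added up over the changing bonds that end at one atom, the Wiberg orders at the reactant end of the path, at the transition state and at the product end come to: O6 (C9-O6 and C4-O6): 1.94, 1.49, 1.94, lowest at the transition state; C9 (C9-O6 and C9-C5): 0.93, 0.58, 1.02, lowest at the transition state. Where a labelled atom with two or more changing bonds is more negative at the transition state than at either end of the path, the sum of these bonds' orders is lowest at the transition state, by 0.10 or more against both ends, in 95 of every 100 such atoms in the steps computed for this set as this one was, neither lowest nor highest by that much in 5, and highest in 0; O6 belongs to the 95 with the lowest sum at the transition state.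

For this migration of the acid group from carbon to oxygen through a ring of four reacting atoms, the computed path has a 99.4 kcal/mol barrier in electronic energy above the minimum at the reactant end of the path at ωB97M-V/def2-TZVP//B3LYP-D3(BJ)/def2-SVP in the gas phase.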